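Notes on this step, as drawn: `C[C:2](=[O:5])[O:7][C@H:4]1CCCN(c2nc(Nc3ccc(NC(=O)c4ccc(Cl)cc4)c(O)c3)nc(N3C[C@H](N)C[C@H](N)C3)n2)[CH2:9]1>>C[C:2]([OH:5])=[O:7].N[C@@H]1C[C@H](N)CN(c2nc(Nc3ccc(NC(=O)c4ccc(Cl)cc4)c(O)c3)nc(N3CCC[CH:4]=[CH:9]3)n2)C1`.

C4 sits in a six-membered ring that holds one nitrogen, and it carries the acetate through O7. C9 is the ring neighbour of C4. It bears H9 and is bonded directly to the ring nitrogen, and that nitrogen also carries the triazine ring. In the acetate, C2 is the carbonyl carbon, O5 the carbonyl oxygen and O7 the ester oxygen.

This is a loss of acetic acid from an acetate.

Reading left to right, O5-H9 forms, O7-C4 breaks and C9-H9 breaks. C2-O5 turns into a single bond, C2-O7 becomes a double bond and C4-C9 rises to a double bond.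

The forecaster pictured a well stretched O7-C4 bond at the transition state with positive charge on C4. It reasoned that a secondary carbon like C4 should help that charge. It thought the ring nitrogen on C9 would withdraw electrons from C4 at a small cost, and it reasoned that conjugation of that nitrogen with the new double bond would repay some of this. The forecaster concluded that these effects should roughly cancel, and it guessed a barrier near that of ordinary secondary acetates. For H9, the forecaster expected a transfer near the midpoint. It mistook O5 for a strongly basic oxygen, though an ester's carbonyl oxygen is only weakly basic, and reasoned that O5 would pull H9 somewhat past the middle, so that O5-H9 would be the shorter of the two bonds to H9.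

Geometry next. In the reactant the calculation finds O7-C4 at 1.44 Å at the path's reactant end and C9-H9 measuring 1.08 Å at the path's start. The optimised saddle point has 1.36 Å for O5-H9 and 2.08 Å for O7-C4 and 1.29 Å for C9-H9. The product side has an O5-H9 length of 0.98 Å in the path's last minimum.

For the oxygen side of the transfer, the blind guess of 1.28 Å for O5-H9 at the saddle proved 0.08 Å too short. The guess of 1.33 Å for C9-H9 proved 0.04 Å too long.

Now the bonding at the transition state. GFN2-xTB yielded the bond orders, of Wiberg's kind. The three bonds that form or break carry an O5-H9 bond order of 0.32 at the saddle, an O7-C4 bond order of 0.27 and a C9-H9 bond order of 0.48. Around the acetate and the ring, the same structure has a C2-O5 bond order of 1.41, a C2-O7 bond order of 1.49 and a C4-C9 bond order of 1.36.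

How high is the step?

The source of energies and coordinates is a neural network potential, OrbMol v2. The potential approximates ωB97M-V with def2-TZVPD. Every electronic energy holds a correction from a small network trained on similar steps at the potential's target DFT level. The measure is gas-phase free energy (low modes after Grimme, 298 K, 1 atm), from the starting minimum.

The climb comes out as a barrier of 46.7 kcal/mol. The blind guess of 44.0 kcal/mol for the barrier proved 2.7 kcal/mol too low. The step closes with a 5.2 kcal/mol reaction energy, from the first minimum to the last, the products staying together as one complex. The barrier belongs to a single starting conformer. The correction enters the electronic energy only, and the thermal terms are the potential's own.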